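`Fc1cccc([C:4]#[N+:7][O-:5])c1.C[C:1]#[C:2]C(F)(F)F`

C4-C2 and O5-C1 are the two bonds to make in `Fc1cccc([C:4]#[N+:7][O-:5])c1.C[C:1]#[C:2]C(F)(F)F>>C[c:1]1[o:5][n:7][c:4](-c2cccc(F)c2)[c:2]1C(F)(F)F`. Nothing has to be broken outright: the drawing shows no bond lost, and the two new bonds close one ring. C4-N7 and C2-C1 are triple bonds in the starting materials and ring bonds in the product.

The nitrile oxide `[O-:5][N+:7]#[C:4]c1cccc(F)c1` stays the same throughout. What changes is the alkyne partner: `C[C:1]#[C:2]C(F)(F)F` carries a trifluoromethyl group on C2, and `C[C:1]#[C:2]Br` carries a bromo group on the same carbon. Both have a methyl group on C1. The varied group sits directly on an atom that gains a bond: C2, the carbon that ends up joined to C4.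

Two things are open for anyone choosing between these alkynes. How high is the barrier with each group on C2? And does the swap show up at C4-C2, the bond made at the substituted carbon, at O5-C1, the bond made at the methyl end, or somewhere else in the transition state?

Before any numbers, the ground rules: the level is ωB97M-V/def2-TZVP//B3LYP-D3(BJ)/def2-SVP in the gas phase, the energies are given in electronic energy and a barrier is counted from the separated molecules, unless something else is named. Between the two alkynes, in the calculation, from the bromo member to the trifluoromethyl member the barrier in electronic energy above the separated molecules at ωB97M-V/def2-TZVP//B3LYP-D3(BJ)/def2-SVP in the gas phase goes down by 3.2 kcal/mol, from 15.6 kcal/mol to 12.4 kcal/mol. Beside that stands a second pair of barriers: the barrier in electronic energy above the separated molecules at B3LYP-D3(BJ)/def2-SVP in the gas phase for the bromo member, 11.9 kcal/mol, is higher than that for the trifluoromethyl member, 8.2 kcal/mol.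

Now into the transition states, each with its ring of five reacting atoms. Charges and bond orders come in here, and bond orders are Wiberg bond orders in the IAO basis and charges are IAO charges, at B3LYP-D3(BJ)/def2-SVP. Where does each one stand on the way from the starting materials to the ring? The transition state is early in both members. The bond at the substituted carbon is the one to ask about, with O5-C1 beside it: has the group on C2 pulled C4-C2 away from O5-C1 in either member? At the transition state of the bromo member, C4-C2 and O5-C1 are about equally far along, and C4-C2 and O5-C1 are about equally far along at the transition state of the trifluoromethyl member. Side by side, the two members are about the same in the share of its change in bond order that C4-C2 has made, the share of its change in bond order that O5-C1 has made, the charge on C4 and the charge on O5, all at the transition state.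

Where does the step end? Both members finish at their ring products, and the reaction energy in electronic energy between the separate, relaxed molecules of the two sides at ωB97M-V/def2-TZVP//B3LYP-D3(BJ)/def2-SVP in the gas phase for the bromo member, -87.8 kcal/mol, and that for the trifluoromethyl member, -87.8 kcal/mol, are about the same.

Now the two alkyne carbons, starting at the one that carries the varied group. In the computed transition states, the charge on C2 at the transition state of the bromo member, -0.24 e, is more negative than that at the transition state of the trifluoromethyl member, -0.18 e. At the methyl end of the alkyne, the charge on C1 at the transition state of the trifluoromethyl member, 0.08 e, is more positive than that at the transition state of the bromo member, 0.02 e.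

In this pair, does the charge on an alkyne carbon go with the barrier?

In this pair the lower barrier in electronic energy above the separated molecules at ωB97M-V/def2-TZVP//B3LYP-D3(BJ)/def2-SVP in the gas phase goes with the more positive charge on C1 at the transition state.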